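Question: for the step drawn here, how high is the barrier at each level of theory, and by how much does the number differ from one level to the next?

In the reactant `CO/[CH:6]=[CH:5]/[CH2:4][B:3](C)C`, the boron atom B3 carries two methyl groups and is bonded to the methylene carbon C4. C4 is bonded to C5, C5 is double-bonded to C6, and C6 bears the methoxy group and one hydrogen. The step as drawn is `CO/[CH:6]=[CH:5]/[CH2:4][B:3](C)C>>CO[C@@H:6]([CH:5]=[CH2:4])[B:3](C)C`. Reading the two sides against each other, B3-C6 forms and B3-C4 breaks, while C4-C5 rises to a double bond and C5-C6 drops to a single bond. The boron atom keeps its two methyl groups, and the methoxy group stays on C6. In the product, C6 bears four different groups: hydrogen, the methoxy group, the boron atom and a vinyl group. As drawn, from left to right, this step is a 1,3-borotropic shift of an allylboron compound.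

The saddle point and the minima on both sides were optimised at B3LYP-D3(BJ)/def2-SVP in gas phase. For the energies, here the level is B3LYP-D3(BJ)/def2-SVP in the gas phase, energies are told in electronic energy and a barrier is measured from the reactant at its lowest located minimum, save where something else is named. Four other levels stand beside this one as single points on those geometries, taken one functional after another. What does going to each of them do to the barrier of this step, and by how much?

For the opening pair, going from B3LYP-D3(BJ)/def2-SVP to B3LYP/6-31G(d)//B3LYP-D3(BJ)/def2-SVP, in electronic energy in the gas phase, raises the barrier, counted from the reactant at its lowest located minimum, by 1.3 kcal/mol. Likewise, going from B3LYP-D3(BJ)/def2-SVP to B3LYP-D3(BJ)/def2-TZVP//B3LYP-D3(BJ)/def2-SVP, in electronic energy in the gas phase, raises the barrier, counted from the reactant at its lowest located minimum, by 1.6 kcal/mol. Two levels remain. For the third, going from B3LYP-D3(BJ)/def2-SVP to M06-2X/6-31G(d)//B3LYP-D3(BJ)/def2-SVP, in electronic energy in the gas phase, lowers the barrier, counted from the reactant at its lowest located minimum, by 5.0 kcal/mol. For the fourth, going from B3LYP-D3(BJ)/def2-SVP to PBE0-D3(BJ)/def2-SVP//B3LYP-D3(BJ)/def2-SVP, in electronic energy in the gas phase, lowers the barrier, counted from the reactant at its lowest located minimum, by 4.8 kcal/mol.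

How high, then, does the saddle point stand at each level? The barrier in electronic energy above the reactant at its lowest located minimum in the gas phase, always with the saddle point and the minima on both sides as optimised at B3LYP-D3(BJ)/def2-SVP, comes to 19.5 kcal/mol at B3LYP-D3(BJ)/def2-SVP, 20.8 kcal/mol at B3LYP/6-31G(d), 21.1 kcal/mol at B3LYP-D3(BJ)/def2-TZVP, 14.5 kcal/mol at M06-2X/6-31G(d) and 14.7 kcal/mol at PBE0-D3(BJ)/def2-SVP.

What reaction energy belongs to each level? The step has a 6.2 kcal/mol reaction energy at B3LYP-D3(BJ)/def2-SVP in the gas phase, in electronic energy, between the reactant and the product, each at its lowest located minimum. The next single point brings a 6.6 kcal/mol reaction energy at B3LYP/6-31G(d)//B3LYP-D3(BJ)/def2-SVP in the gas phase, in electronic energy, between the reactant and the product, each at its lowest located minimum. Then comes a 6.0 kcal/mol reaction energy at B3LYP-D3(BJ)/def2-TZVP//B3LYP-D3(BJ)/def2-SVP in the gas phase, in electronic energy, between the reactant and the product, each at its lowest located minimum. The step also has a 5.7 kcal/mol reaction energy at M06-2X/6-31G(d)//B3LYP-D3(BJ)/def2-SVP in the gas phase, in electronic energy, between the reactant and the product, each at its lowest located minimum. The remaining single point brings a 7.3 kcal/mol reaction energy at PBE0-D3(BJ)/def2-SVP//B3LYP-D3(BJ)/def2-SVP in the gas phase, in electronic energy, between the reactant and the product, each at its lowest located minimum.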